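I start with what is drawn. The acetoxymethyl member is `CC(=O)OC[C@@H:3](C)[c:5]1[n:4][o:9][c:1](=O)[o:8]1`. The ethyl member is `CC[C@@H:3](C)[c:5]1[n:4][o:9][c:1](=O)[o:8]1`. Each carries a five-membered ring. I read round it. N4 sits between C5 and O9. C1 is the carbonyl carbon, with O9 and O8 on its two sides. O8 closes the ring back to C5. Outside the ring, C3 hangs on C5 and carries a methyl group. The one change stands on C3 itself: an ethyl group in one member, a methylene with an ester oxygen on it in the other.

Now the reaction as drawn: `CC(=O)OC[C@@H:3](C)[c:5]1[n:4][o:9][c:1](=O)[o:8]1>>CC(=O)OC[C@@H:3](C)[N:4]=[C:5]=[O:8].O=[C:1]=[O:9]`. I commit to what must happen. C3-N4 forms. C3-C5 breaks. N4-O9 and C1-O8 break too. C5-O8 rises to a double bond, and O9-C1 rises to a double bond. Carbon dioxide leaves. The varied group therefore sits on an atom that gains one bond and loses another.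

From the structures one would expect C3 to move with its bonding electrons toward an electron-poor nitrogen. The forecaster reasoned that an electron-rich migrating carbon should lower the barrier. The forecaster expected the ester oxygen to drain electron density from C3 and from C3-C5. The forecaster thought this pull would make the shift slightly harder for the acetoxymethyl member. The forecaster expected the ethyl member to have the lower barrier, and it guessed a figure for the gap.

Now the energies. Energies are given in electronic energy at ωB97M-V/def2-TZVP//B3LYP-D3(BJ)/def2-SVP in the gas phase, unless something else is named, and a barrier is counted from the reactant at its lowest located minimum. The blind forecast that the ethyl member would have the lower barrier holds: the barrier in electronic energy above the reactant at its lowest located minimum at ωB97M-V/def2-TZVP//B3LYP-D3(BJ)/def2-SVP in the gas phase for the ethyl member, 40.9 kcal/mol, is lower than that for the acetoxymethyl member, 42.4 kcal/mol. The blind forecast of 1.2 kcal/mol for the gap by which the ethyl member would lie below the other, both barriers taken in electronic energy above the reactant at its lowest located minimum at ωB97M-V/def2-TZVP//B3LYP-D3(BJ)/def2-SVP in the gas phase, came out 0.3 kcal/mol too small, which counts as a hit. I write the gap down from the other side: the barrier in electronic energy above the reactant at its lowest located minimum at ωB97M-V/def2-TZVP//B3LYP-D3(BJ)/def2-SVP in the gas phase of the acetoxymethyl member lies 1.5 kcal/mol above that of the ethyl member.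

I open the transition states. Bond orders are Wiberg bond orders in the IAO basis, at B3LYP-D3(BJ)/def2-SVP. I start at C3, with C3-N4 and C3-C5, and then go to the ring bonds. The two members are about the same in the mean share of their change in bond order that the four forming and breaking bonds have made, the share of its change in bond order that C3-N4 has made, the share of its change in bond order that C3-C5 has made, the share of its change in bond order that N4-O9 has made, the share of its change in bond order that C1-O8 has made and the synchronicity, all at the transition state.

Each member still has its own sequence to read. I take the acetoxymethyl member and set N4-O9 beside the two bonds at C3. N4-O9 is further along than C3-N4 at the transition state of the acetoxymethyl member, and N4-O9 is further along than C3-C5 at the transition state of the acetoxymethyl member. Now C1-O8 in that member. At the transition state of the acetoxymethyl member, C3-N4 is less advanced than C1-O8, and at the transition state of the acetoxymethyl member, C3-C5 is less advanced than C1-O8.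

I repeat the reading for the ethyl member. At the transition state of the ethyl member, N4-O9 is further along than C3-N4, and N4-O9 is further along than C3-C5 at the transition state of the ethyl member. Then C1-O8 again. At the transition state of the ethyl member, C1-O8 is further along than C3-N4, and C1-O8 is further along than C3-C5 at the transition state of the ethyl member.

Where on the path do these saddle points stand? The transition state is central in both members.

Where does the step end? The reaction energy in electronic energy between the separate, relaxed molecules of the two sides at ωB97M-V/def2-TZVP//B3LYP-D3(BJ)/def2-SVP in the gas phase for the ethyl member, -37.0 kcal/mol, and that for the acetoxymethyl member, -37.9 kcal/mol, are about the same.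

I look at the barriers one last time, with the method that gave the geometries. The barrier in electronic energy above the reactant at its lowest located minimum at B3LYP-D3(BJ)/def2-SVP in the gas phase for the ethyl member, 36.8 kcal/mol, is lower than that for the acetoxymethyl member, 37.9 kcal/mol.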